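`CO[C@H:7]([CH2:6][CH:3]=[CH2:8])[C:2](OC)=[CH2:5]`

Note to self: one saddle point, read at three levels.

The ring to watch holds C8, C3, C6, C7, C2 and C5: at the saddle point these reacting atoms make a ring of six atoms, in a boat shape. Drawn out, the step is `CO[C@H:7]([CH2:6][CH:3]=[CH2:8])[C:2](OC)=[CH2:5]>>CO/[CH:7]=[C:2](\OC)[CH2:5][CH2:8][CH:3]=[CH2:6]`.

In the reactant the same six carbons are an open chain, with C8 and C5 as its two methylene ends and a methoxy group on each of C7 and C2. Reading across the arrow, C8-C5 is the new bond and C6-C7 breaks. C8-C3 drops to a single bond, and C3-C6 rises to a double bond. On the other side of the chain, C2-C5 drops to a single bond and C7-C2 rises to a double bond. The two methoxy groups stay on their carbons. The step drawn here, read from left to right, is a Cope rearrangement.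

The saddle point and the minima on both sides were optimised at B3LYP-D3(BJ)/def2-SVP; PBE0-D3(BJ)/def2-SVP and ωB97M-V/def2-TZVP are single points on those geometries. So, for my later self: how high is the barrier at each level, and what does each give for the reaction energy?

What follows is electronic energy at B3LYP-D3(BJ)/def2-SVP in the gas phase, with each barrier counted from the reactant at its lowest located minimum, wherever nothing else is named. The geometry's own level gives a 43.1 kcal/mol barrier in electronic energy above the reactant at its lowest located minimum at B3LYP-D3(BJ)/def2-SVP in the gas phase. The same saddle point then comes out with a 46.0 kcal/mol barrier in electronic energy above the reactant at its lowest located minimum at PBE0-D3(BJ)/def2-SVP//B3LYP-D3(BJ)/def2-SVP in the gas phase. The third level gives a 51.4 kcal/mol barrier in electronic energy above the reactant at its lowest located minimum at ωB97M-V/def2-TZVP//B3LYP-D3(BJ)/def2-SVP in the gas phase.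

Now the two ends of the path, product against reactant. The starting point is a reaction energy of 4.0 kcal/mol in electronic energy between the reactant and the product, each at its lowest located minimum at B3LYP-D3(BJ)/def2-SVP in the gas phase. Next comes a reaction energy of 4.1 kcal/mol in electronic energy between the reactant and the product, each at its lowest located minimum at PBE0-D3(BJ)/def2-SVP//B3LYP-D3(BJ)/def2-SVP in the gas phase. The last entry for this step is a reaction energy of 5.9 kcal/mol in electronic energy between the reactant and the product, each at its lowest located minimum at ωB97M-V/def2-TZVP//B3LYP-D3(BJ)/def2-SVP in the gas phase.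

Then the shifts of the barrier against the geometry's own level, in the same order. Going from B3LYP-D3(BJ)/def2-SVP to PBE0-D3(BJ)/def2-SVP//B3LYP-D3(BJ)/def2-SVP, in electronic energy in the gas phase, raises the barrier, counted from the reactant at its lowest located minimum, by 2.9 kcal/mol. For the third level, going from B3LYP-D3(BJ)/def2-SVP to ωB97M-V/def2-TZVP//B3LYP-D3(BJ)/def2-SVP, in electronic energy in the gas phase, raises the barrier, counted from the reactant at its lowest located minimum, by 8.3 kcal/mol.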